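Let me read the ring before anything else. The molecule is `CC(C)C[C:3]1=[C:2](C)[CH2:4][S@@:5](=O)[O:7][CH2:9]1`. I count six ring atoms: C2, C3, C9, O7, S5 and C4. C2 carries a methyl group. C3 carries an isobutyl group. C2 and C3 share the one carbon-carbon double bond of the ring. C4 is a methylene group, and it links C2 to S5. C9 is a methylene group too, and it links C3 to O7. S5 also bears an outer oxygen, drawn with a double bond to sulfur, while O7 is drawn with a single bond to sulfur.

Now the change itself. Drawn out, the step is `CC(C)C[C:3]1=[C:2](C)[CH2:4][S@@:5](=O)[O:7][CH2:9]1>>CC(C)C[C:3]([C:2](C)=[CH2:4])=[CH2:9].O=[S:5]=[O:7]`. Two bonds break, C4-S5 and C9-O7. Those are the two links between the carbon chain and the sulfur unit. C4-C2 rises to a double bond. C3-C9 rises to a double bond. C2-C3 drops to a single bond. O7-S5 rises to a double bond. What leaves is `O=S=O`. What stays is the diene `[CH2:4]=[C:2](C)[C:3](=[CH2:9])CC(C)C`, with the methyl group still on C2 and the isobutyl group still on C3.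

So where is the fork? The bonds do not tell the two paths apart. Both break C4-S5 and C9-O7. On both, the reacting atoms form a ring of six atoms at the transition state. The paths go by two names, endo and exo, and I keep those names as they stand.

The forecaster reasoned that the alkyl groups on C2 and C3 would make the diene fragment a slightly better donor. It reasoned that the lone pairs of the outer oxygen would interact attractively with the developing pi system on the endo path. The forecaster thought that the exo path would lose that contact. It argued that a sulfur lone pair would then be repulsive toward the alkyl-bearing pi system. The forecaster expected that the endo path would have the lower barrier. The forecaster guessed a size for the gap as well.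

Unless something else is named, barriers are counted from the reactant at its lowest located minimum and given in electronic energy, in the gas phase, at ωB97M-V/def2-TZVP//B3LYP-D3(BJ)/def2-SVP. On the ranking of the two paths, the blind forecast that the endo path would have the lower barrier holds: the barrier in electronic energy above the reactant at its lowest located minimum at ωB97M-V/def2-TZVP//B3LYP-D3(BJ)/def2-SVP in the gas phase on the endo path, 24.1 kcal/mol, is lower than that on the exo path, 27.9 kcal/mol. The blind forecast of 2.5 kcal/mol for the gap by which the endo path would lie below the other, both barriers taken in electronic energy above the reactant at its lowest located minimum at ωB97M-V/def2-TZVP//B3LYP-D3(BJ)/def2-SVP in the gas phase, came out 1.3 kcal/mol too small, which counts as a hit.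

Now I commit to the result for this pair. The endo path is favoured over the exo path, of the paths computed. In numbers, the barrier in electronic energy above the reactant at its lowest located minimum at ωB97M-V/def2-TZVP//B3LYP-D3(BJ)/def2-SVP in the gas phase of the endo path lies 3.8 kcal/mol below that of the exo path. One further pair of barriers stands beside these. The barrier in electronic energy above the reactant at its lowest located minimum at B3LYP-D3(BJ)/def2-SVP in the gas phase on the endo path, 21.3 kcal/mol, is lower than that on the exo path, 22.7 kcal/mol. Then I look at where both paths end: the same two molecules. The reaction energy in electronic energy between the separate, relaxed molecules of the two sides at ωB97M-V/def2-TZVP//B3LYP-D3(BJ)/def2-SVP in the gas phase on the exo path, 10.9 kcal/mol, and that on the endo path, 10.9 kcal/mol, are about the same.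

Next comes the geometry at each transition state. I want the two breaking bonds on each path. The bond orders are of Wiberg's kind, in the IAO basis, at B3LYP-D3(BJ)/def2-SVP. The transition state is central in both paths. The endo saddle point shows lengths of 2.21 Å for C4-S5 and 1.99 Å for C9-O7 at the endo transition state. There, C4-S5 stands at 48% of its change in bond order. I turn to the same two bonds on the exo path. The exo saddle point shows lengths of 2.27 Å for C4-S5 and 1.99 Å for C9-O7 at the exo transition state. There, C4-S5 stands at 53% of its change in bond order.

What do the two paths share here? The two paths are about the same in the C9-O7 distance and the share of its change in bond order that C9-O7 has made, all at the transition state. What differs is the other breaking bond. C4-S5 at the endo transition state, 2.21 Å, is shorter than that bond at the exo transition state, 2.27 Å. And the C4-S5 distance beside the barrier? In this pair the lower barrier in electronic energy above the reactant at its lowest located minimum at ωB97M-V/def2-TZVP//B3LYP-D3(BJ)/def2-SVP in the gas phase goes with the shorter C4-S5 distance at the transition state.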